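`C[CH:4]=[N+:9]=[N-:5].C[C:1]#[C:6]C(F)(F)F`

The question is what exchanging the trifluoromethyl group on C6 for a methoxymethyl group does to the barrier of this ring closure, and what differs at the transition state.

As drawn, the diazo compound `CC=[N+]=[N-]` meets an alkyne in both reactions, `CC#CC(F)(F)F` in the trifluoromethyl member and `CC#CCOC` in the methoxymethyl member. With labels, the two reactions are `C[CH:4]=[N+:9]=[N-:5].C[C:1]#[C:6]C(F)(F)F>>C[C@@H:4]1[N:9]=[N:5][C:1](C)=[C:6]1C(F)(F)F` and `C[CH:4]=[N+:9]=[N-:5].COC[C:6]#[C:1]C>>COC[C:6]1=[C:1](C)[N:5]=[N:9][C@H:4]1C`. The diazo carbon C4 carries a methyl group and a hydrogen, N5 is the terminal nitrogen, and N9 stands between them. The triple bond joins C1 and C6, and C1 carries a methyl group in both members. The group that varies stands on C6, an atom that gains a bond. In the trifluoromethyl group three fluorines sit on the carbon attached to C6; in the methoxymethyl group a methylene links C6 to the oxygen of the methoxy end. The bonds C4-C6 and N5-C1 form, and the five-membered ring of C4, N9, N5, C1 and C6 closes.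

From the structures the forecaster expected the methoxymethyl alkyne to stay close to a simple dialkyl alkyne, with a fairly high-lying empty orbital. The forecaster reasoned that the strong inductive pull of the trifluoromethyl group would lower that orbital markedly. A nucleophilic diazo carbon should exploit exactly that orbital. The forecaster also expected a penalty for bringing C4 onto the carbon that bears the trifluoromethyl group. It judged that the lowered orbital would outweigh this penalty. It expected the trifluoromethyl member to have the lower barrier, by a moderate margin.

Energies are given in electronic energy at ωB97M-V/def2-TZVP//B3LYP-D3(BJ)/def2-SVP in the gas phase and a barrier is counted from the separated molecules, unless something else is named. The blind forecast that the trifluoromethyl member would have the lower barrier holds: the barrier in electronic energy above the separated molecules at ωB97M-V/def2-TZVP//B3LYP-D3(BJ)/def2-SVP in the gas phase for the methoxymethyl member, 13.4 kcal/mol, is higher than that for the trifluoromethyl member, 9.7 kcal/mol. As for the size of the gap, the blind forecast of 2.5 kcal/mol for the gap by which the trifluoromethyl member would lie below the other, both barriers taken in electronic energy above the separated molecules at ωB97M-V/def2-TZVP//B3LYP-D3(BJ)/def2-SVP in the gas phase, came out 1.2 kcal/mol too small, which counts as a hit. Member against member, the barrier in electronic energy above the separated molecules at ωB97M-V/def2-TZVP//B3LYP-D3(BJ)/def2-SVP in the gas phase of the methoxymethyl member lies 3.7 kcal/mol above that of the trifluoromethyl member. Beside these stands a second pair of barriers: the barrier in electronic energy above the separated molecules at B3LYP-D3(BJ)/def2-SVP in the gas phase for the methoxymethyl member, 9.7 kcal/mol, is higher than that for the trifluoromethyl member, 6.1 kcal/mol. The step ends in the rings `CC1=C(C(F)(F)F)[C@H](C)N=N1` and `COCC1=C(C)N=N[C@H]1C`, and the reaction energy in electronic energy between the separate, relaxed molecules of the two sides at ωB97M-V/def2-TZVP//B3LYP-D3(BJ)/def2-SVP in the gas phase for the trifluoromethyl member, -62.4 kcal/mol, is lower than that for the methoxymethyl member, -59.5 kcal/mol.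

The two transition states come next, and by bond order is meant the Wiberg bond order in the IAO basis, by charge the IAO charge, at B3LYP-D3(BJ)/def2-SVP. The transition state is early in both members. The two members are about the same in the C4-C6 distance, the N5-C1 distance, the charge on C4 and the charge on N5, all at the transition state.

Now the two alkyne carbons. The varied group stands on C6, and the charge there is the next thing to ask about. The charge on C6 at the transition state of the trifluoromethyl member, -0.18 e, is more negative than that at the transition state of the methoxymethyl member, -0.13 e. C1 is the atom that N5 bonds to, and it carries the methyl group in both members. The charge on C1 at the transition state of the methoxymethyl member, -0.06 e, is more negative than that at the transition state of the trifluoromethyl member, 0.00 e.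

Does the charge on C1 at the transition state go along with the barrier here?

In this pair the lower barrier in electronic energy above the separated molecules at ωB97M-V/def2-TZVP//B3LYP-D3(BJ)/def2-SVP in the gas phase goes with the less negative charge on C1 at the transition state.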